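`C[N-:9][N+:8]#[C:7]C(F)(F)F.Clc1cccc([C:6]#[N:2])c1`

Which atoms make up the ring in which the bonds change? At the saddle point the reacting atoms form a ring of five: N9, N8, C7, N2 and C6. The reaction as drawn is `C[N-:9][N+:8]#[C:7]C(F)(F)F.Clc1cccc([C:6]#[N:2])c1>>C[n:9]1[n:8][c:7](C(F)(F)F)[n:2][c:6]1-c1cccc(Cl)c1`.

The step drawn here, read from left to right, is a 1,3-dipolar cycloaddition of a nitrile imine to a nitrile.

What does the first molecule bring? In `C[N-:9][N+:8]#[C:7]C(F)(F)F` the three reacting atoms form an open chain. N9 carries a methyl group and a formal negative charge. N8 carries a formal positive charge, with a single bond to N9 and a triple bond to C7. C7 bears the trifluoromethyl group.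

What does the second molecule bring? In `[N:2]#[C:6]c1cccc(Cl)c1` the cyano group stands on a benzene ring, with chlorine meta to it. C6 is the cyano carbon and is bonded to the benzene ring. N2, at the other end of the triple bond, has no further substituent.

Which bonds change? Two bonds form: C7-N2 joins the carbon end of the nitrile imine to the nitrile nitrogen, and N9-C6 joins its nitrogen end to the nitrile carbon. C7-N8 and N2-C6 are triple bonds in the reactants and double bonds in the product, once its ring is drawn with alternating bonds.

What is new in the product? In `C[n:9]1[n:8][c:7](C(F)(F)F)[n:2][c:6]1-c1cccc(Cl)c1` the new bonds close a neutral triazole ring, and the formal charges are gone. N9 now has C6 as a ring neighbour, C7 and C6 both have N2 as one, and N2 and N8 bear no substituent.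

B3LYP-D3(BJ)/def2-SVP for energies, geometries and harmonic frequencies alike, ideal gases at 298.15 K and 1 atm each; in this class two molecules meet at the saddle point, and barriers count from the separated molecules. A free energy of activation holds more than the electronic barrier: the changes in zero-point energy and thermal enthalpy, and the entropy change times minus the temperature. A correction of +14.0 kcal/mol leads from this step's barrier of 3.9 kcal/mol in electronic energy to 17.9 kcal/mol in free energy. The entropy term alone comes to +13.7 kcal/mol: at the saddle point two molecules move as one unit, and free motion has turned into vibration. +13.2 kcal/mol is the median correction over 39 of the class's steps, and +12.2 kcal/mol to +14.0 kcal/mol holds four in five of them; the step told here lies at the upper end of that range. On a further step of the class add 13.2 kcal/mol to the electronic barrier and keep a margin of 1.0 kcal/mol: that held in at least four of five counted steps. Here: 3.9 kcal/mol plus 13.2 kcal/mol makes 17.1 kcal/mol, against 17.9 kcal/mol computed: 0.8 kcal/mol apart, inside the margin.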